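How high is the barrier of this step, and what do the changing bonds look like at the saddle point?

Let us begin with what the forecaster could see, and what not. It had the structures, the bonds that change, the level and the medium, and it had no number of the calculation. The step as drawn is `N([C@@H](CO)C)c1c2c(nc(N([C:3]([O:6][C:7](C)(C)[CH3:8])=[O:5])C(C)C)s2)nc(SCc2cccc(c2F)F)n1>>n1c(N(C(C)C)[C:3]([OH:5])=[O:6])sc2c(nc(SCc3c(c(F)ccc3)F)nc21)N[C@H](C)CO.[CH2:8]=[C:7](C)C`

Read left to right, the step is a loss of isobutene from a tert-butyl carbamate.

In the reactant, C3 carries O5 as the carbonyl oxygen and O6 as the link to C7. C8 is a methyl carbon on C7, and it bears H8. Between the two sides, O5-H8 forms, and O6-C7 and C8-H8 break. C3-O5 becomes single, C3-O6 becomes double, and C7-C8 becomes double.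

The forecaster reasoned that C7 could carry considerable positive charge. The forecaster pictured a transition state like a tight ion pair, with a tert-butyl cation-like fragment held against a carbamate-like anion. It reasoned that the gas phase would give this charge separation no stabilisation, and it concluded that this would weigh on the barrier. The forecaster argued that the nitrogen beside C3 would make O5 a reasonably good base. It reasoned that sharing that lone pair with the fused ring would lower this basicity slightly but help the departing carbamate hold negative charge, and it judged that the two effects would roughly offset with a small net gain. It expected the free energy correction to trim the figure further, because the transition state would gain loosened modes. For the geometry, the forecaster expected H8 near the middle of its transfer between C8 and O5. It expected a stretched C8-H8 and a similar, slightly longer O5-H8, because a strongly basic oxygen should be attacking an acidic, cation-like methyl group.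

Now to the calculation. The energies and structures stem from a neural network potential, OrbMol v2. The potential was trained to match ωB97M-V with def2-TZVPD. A small network taught on like steps at the potential's target DFT level adjusted the electronic energies and left the geometries unchanged. Gas-phase free energy (low modes after Grimme, 1 atm and 298 K) is meant, counted from the path's first minimum.

For this step the calculation arrives at a barrier of 32.7 kcal/mol. The blind guess of 35.0 kcal/mol for the barrier lay 2.3 kcal/mol too high. The step as a whole comes with a 7.1 kcal/mol reaction energy, from start to end of the path, where the products lie together as one complex. A single initial conformer stands behind the barrier.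

Next, the geometry, one picture beside the other. The reactant has O6-C7 of length 1.47 Å at the reactant end of the path and a C8-H8 distance of 1.09 Å at the start of the path. The product side has an O5-H8 distance of 0.98 Å at the path's end. The saddle point shows O6-C7 of length 2.26 Å at the saddle point.

Wiberg bond orders are those of GFN2-xTB. Around C3, the transition state has a bond order of 1.38 for C3-O5 at the saddle point and a bond order of 1.45 for C3-O6. At C7, the same structure has a bond order of 0.15 for O6-C7 and a bond order of 1.36 for C7-C8.

Now H8 itself. Its oxygen side comes out with a bond order of 0.24 for O5-H8 and an O5-H8 distance of 1.45 Å at the transition state. The forecast of 1.34 Å for O5-H8 came out 0.11 Å too short. Its carbon side comes out with a bond order of 0.57 for C8-H8 and a C8-H8 distance of 1.23 Å in the transition state. The guess of 1.30 Å for C8-H8 came out 0.07 Å too long. The thermal terms were taken from the uncorrected potential.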